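`COC(=O)C[NH2+:9][BH3-:1].C1CC1[CH:8]=[O:7]`

What does exchanging the (methoxycarbonyl)methyl group on N9 for a 4-fluorophenyl group do to the barrier of the hydrogen transfer from an amine-borane to an aldehyde? The two reactions are `COC(=O)C[NH2+:9][BH3-:1].C1CC1[CH:8]=[O:7]>>COC(=O)C[NH:9][BH2:1].C1CC1[CH2:8][OH:7]` and `Fc1ccc([NH2+:9][BH3-:1])cc1.C1CC1[CH:8]=[O:7]>>Fc1ccc([NH:9][BH2:1])cc1.C1CC1[CH2:8][OH:7]`. In both, N9 carries H9 and is bonded to B1, B1 carries H1, and the aldehyde `[O:7]=[CH:8]C1CC1` has a cyclopropyl group on C8. The varied group sits directly on N9, an atom that gives up H9. In the (methoxycarbonyl)methyl member a methylene stands between N9 and the ester group; in the 4-fluorophenyl member a ring carbon is bonded to N9, with fluorine on the opposite ring carbon. H9-O7 and H1-C8 form, H9-N9 and B1-H1 break.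

From the structures the forecaster expected the aryl group to pull the lone pair of N9 into the ring and make H9 more acidic, though it was mistaken about the lone pair, as the four-coordinate N9 has none free until H9 leaves. The ester-bearing methylene should withdraw only through one saturated carbon and leave N9 more amine-like. The forecaster reasoned that a more acidic H9 would move to O7 sooner and lower the barrier. It expected an internal contact between the ester carbonyl and H9 to stabilise the free reactant and raise the barrier counted from it. The forecaster concluded that the 4-fluorophenyl member would have the lower barrier and guessed a size for the gap.

Unless something else is named, an energy here is an electronic energy at ωB97M-V/def2-TZVP on geometries from B3LYP-D3(BJ)/def2-SVP in the gas phase and a barrier is counted from the separated molecules. On the direction, the blind forecast that the 4-fluorophenyl member would have the lower barrier holds: the barrier in electronic energy above the separated molecules at ωB97M-V/def2-TZVP//B3LYP-D3(BJ)/def2-SVP in the gas phase for the (methoxycarbonyl)methyl member, 8.9 kcal/mol, is higher than that for the 4-fluorophenyl member, 6.7 kcal/mol. The blind forecast of 2.0 kcal/mol for the gap by which the 4-fluorophenyl member would lie below the other, both barriers taken in electronic energy above the separated molecules at ωB97M-V/def2-TZVP//B3LYP-D3(BJ)/def2-SVP in the gas phase, came out 0.2 kcal/mol too small, which counts as a hit. In the calculation, the barrier in electronic energy above the separated molecules at ωB97M-V/def2-TZVP//B3LYP-D3(BJ)/def2-SVP in the gas phase of the (methoxycarbonyl)methyl member lies 2.2 kcal/mol above that of the 4-fluorophenyl member.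

The transition states come next. The bond orders are of Wiberg's kind, in the IAO basis and the charges are IAO charges, at B3LYP-D3(BJ)/def2-SVP. The group stands on N9. The bond to ask about next is H9-N9, beside H9-O7. At the transition state of the (methoxycarbonyl)methyl member, H9-O7 and H9-N9 are about equally far along, and at the transition state of the 4-fluorophenyl member, H9-O7 and H9-N9 are about equally far along. The other hydrogen is H1, with its bonds B1-H1 and H1-C8. B1-H1 and H1-C8 are about equally far along at the transition state of the (methoxycarbonyl)methyl member, and at the transition state of the 4-fluorophenyl member, B1-H1 and H1-C8 are about equally far along. Now the two hydrogens side by side. At the transition state of the (methoxycarbonyl)methyl member, H9-N9 is less advanced than B1-H1, and B1-H1 is further along than H9-N9 at the transition state of the 4-fluorophenyl member. For the oxygen end, at the transition state of the 4-fluorophenyl member, B1-H1 is further along than H9-O7. The two members are about the same in the mean share of their change in bond order that the four forming and breaking bonds have made, the charge on H9, the charge on N9, the charge on B1, the charge on H1, the charge on C8, the charge on O7 and the synchronicity, all at the transition state. The transition state is early in both members.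

The step ends in `BNCC(=O)OC` or `BNc1ccc(F)cc1`, each beside `OCC1CC1`. For these two ends, the reaction energy in electronic energy between the separate, relaxed molecules of the two sides at ωB97M-V/def2-TZVP//B3LYP-D3(BJ)/def2-SVP in the gas phase for the (methoxycarbonyl)methyl member, -18.6 kcal/mol, is higher than that for the 4-fluorophenyl member, -23.3 kcal/mol. For the level of the geometries, the barrier in electronic energy above the separated molecules at B3LYP-D3(BJ)/def2-SVP in the gas phase for the (methoxycarbonyl)methyl member, 3.1 kcal/mol, is higher than that for the 4-fluorophenyl member, 0.1 kcal/mol.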